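The 3-furyl member is drawn as `C[BH-:3](C)[N+:4](c1ccoc1)=[C:9](C)C>>C[B:3](C)[N:4](c1ccoc1)[CH:9](C)C`, and the difluoromethyl member as `C[BH-:3](C)[N+:4](C(F)F)=[C:9](C)C>>C[B:3](C)[N:4](C(F)F)[CH:9](C)C`. The two reactions drawn here belong to one class: read from left to right, each is a hydride shift from boron to carbon in the Lewis adduct of a borane and an imine.

Start with what the two share. In both the 3-furyl member and the difluoromethyl member, boron B3 carries two methyl groups and the hydrogen H3, and it is bonded to nitrogen N4. N4 is joined by a double bond to C9, and C9 bears two methyl groups of its own. As drawn, B3 has the negative formal charge and N4 the positive one. The change is the same for both: H3 leaves boron and lands on carbon, so the B3-H3 bond breaks and the new H3-C9 bond forms, and in the same step C9-N4 drops to a single bond. The one group that differs sits on N4, the atom that links B3 to C9, so it is one bond away from each of those two atoms. In the 3-furyl member it is a five-membered ring with one oxygen, attached through a ring carbon that is not next to the oxygen. In the difluoromethyl member it is a single carbon carrying two fluorines and one hydrogen. Each product is a neutral molecule: B3 holds two methyl groups and N4, and N4 carries B3, its own group and an isopropyl group built on C9.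

Both members' barriers are counted from the reactant at its lowest located minimum; a gap is called only where it is larger than 1.0 kcal/mol; the geometries come from B3LYP-D3(BJ)/def2-SVP for both kinds of energy, the harmonic frequencies from the same level; all barriers here come from one level, B3LYP-D3(BJ)/def2-SVP, in the gas phase; to get the zero-point-corrected energy, the harmonic vibrations' zero-point energy is added to the electronic energy. In electronic energy, the 3-furyl member has a barrier of 24.2 kcal/mol and the difluoromethyl member one of 20.7 kcal/mol: the two lie 3.5 kcal/mol apart, and the difluoromethyl member has the lower barrier. The 3-furyl member's barrier stands at 23.1 kcal/mol and the difluoromethyl member's at 19.5 kcal/mol in the zero-point-corrected energy, a gap of 3.6 kcal/mol with the difluoromethyl member as the lower. The barriers move by -1.1 kcal/mol for the 3-furyl member and by -1.2 kcal/mol for the difluoromethyl member between electronic energy and the zero-point-corrected energy; the gap, the difluoromethyl member's barrier less the 3-furyl member's, goes from -3.5 kcal/mol to -3.6 kcal/mol: a move of 0.1 kcal/mol. Over 130 counted pairs, made of 95 reactions of this class, barriers move by 1.4 kcal/mol in the median, gaps by 0.2 kcal/mol, each taken without its sign; in eight of ten pairs the gap moves by 0.4 kcal/mol at most; of the 83 pairs whose gap is called in electronic energy, the order in the zero-point-corrected energy is the same in 80, the reverse in none and too close to call in 3; the count takes in this pair too. Turning to a further pair of the class, the gap in electronic energy stands for the gap in the zero-point-corrected energy, give or take 0.4 kcal/mol in eight cases of ten; the barriers themselves move at least twice as far: 1.4 kcal/mol in the median against 0.2 kcal/mol; what is counted is what the change of the kind of energy does to a pair's gap, not the error of the harmonic treatment. For this pair the gap's move is 0.1 kcal/mol: within the 0.4 kcal/mol that covers eight cases of ten; the difluoromethyl member has the lower barrier in electronic energy and in the zero-point-corrected energy alike: the order holds.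

How often such an estimate holds was counted on some computed cases of the class; for further cases it may hold less often.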